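`Cc1cccc([C:4]#[N+:7][S-:2])c1.CO[CH:5]=[CH2:6]>>CO[C@@H:5]1[S:2][N:7]=[C:4](c2cccc(C)c2)[CH2:6]1`

`COC(=O)c1cccc([C:4]#[N+:7][S-:2])c1.CO[CH:5]=[CH2:6]>>COC(=O)c1cccc([C:4]2=[N:7][S:2][C@H:5](OC)[CH2:6]2)c1`

The pair shown is made of two reactions of a single class: from left to right as drawn, a 1,3-dipolar cycloaddition of a nitrile sulfide to an alkene each time.

The methyl member and the methoxycarbonyl member share the same alkene and the same reacting unit. On the left-hand side of each stand two separate molecules. One is the alkene, with a methoxy group on C5 and a methylene end at C6, the two carbons joined by a double bond. The other is a nitrile sulfide that carries a benzene ring on C4: C4 is triply bonded to N7, N7 bears a formal plus charge, and S2, bonded to N7, bears a formal minus charge.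

On the right-hand side of each stands one molecule, a five-membered ring made of C4, N7, S2, C5 and C6, with no formal charges. Two bonds form, the new bonds being C4-C6 and S2-C5. C6-C5 drops to a single bond, and C4-N7 is drawn as a double bond, so the alkene's double bond and the triple bond are gone.

The one group that is changed stands on the benzene ring: a methyl group in the methyl member, a methoxycarbonyl group in the methoxycarbonyl member. On the left-hand side it sits meta to the ring carbon that carries C4, so it is further off, on none of the atoms whose bonds change and next to none. On the right-hand side it has the same meta place on the benzene ring attached to C4 of the new five-membered ring.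

Right-hand side less left-hand side, taken between the separate, relaxed molecules of the two sides: that is either member's reaction energy; which member has the lower, that is the more negative, reaction energy is said only for differences above 1.0 kcal/mol; the reaction energies compared are electronic ones, for the gas phase; the same structures, those optimised at B3LYP-D3(BJ)/def2-SVP, are used at both levels.

The methyl member has a reaction energy of -34.5 kcal/mol at B3LYP/def2-SVP, the methoxycarbonyl member one of -35.9 kcal/mol, so that the methoxycarbonyl member lies 1.4 kcal/mol lower.

The methyl member's reaction energy at B3LYP-D3(BJ)/def2-SVP amounts to -42.1 kcal/mol, the methoxycarbonyl member's to -43.6 kcal/mol; the methoxycarbonyl member's reaction energy is the lower of the two, by 1.5 kcal/mol.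

Run the methoxycarbonyl member's reaction forwards and the methyl member's backwards, on paper: the energy of that exchange is the methoxycarbonyl member's reaction energy less the methyl member's.

Between B3LYP/def2-SVP and B3LYP-D3(BJ)/def2-SVP the shifts in reaction energy are -7.6 kcal/mol for the methyl member, -7.7 kcal/mol for the methoxycarbonyl member; with its sign, the difference is -1.4 kcal/mol before and -1.5 kcal/mol after the change, 0.1 kcal/mol apart.

The count for this class covers 1,131 pairs built from 621 reactions: signs aside, the median is 10.1 kcal/mol for a reaction energy's shift and 0.9 kcal/mol for a difference's change, and 1.9 kcal/mol bounds the change in eight pairs out of ten; a lower member is named at B3LYP/def2-SVP in 879 pairs; at B3LYP-D3(BJ)/def2-SVP that member stays lower in 792, gives way in 6, and the call is too close in 81; this pair is part of that count.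

For one more pair from the class, no correction is applied: the difference at B3LYP/def2-SVP is taken over at B3LYP-D3(BJ)/def2-SVP, and eight times out of ten that misses by 1.9 kcal/mol or less; the lower member stays the lower in 792 of 879 pairs that can be ranked; one reaction energy alone shifts by 10.1 kcal/mol in the median, at least double the 0.9 kcal/mol of a difference; what is measured is the change of level, not the error of either level.

In this pair the difference changes by 0.1 kcal/mol, within the rule's 1.9 kcal/mol; and the methoxycarbonyl member keeps the lower reaction energy from B3LYP/def2-SVP to B3LYP-D3(BJ)/def2-SVP.

How often such an estimate holds was counted on some computed cases of the class; for further cases it may hold less often.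

B3LYP-D3(BJ)/def2-SVP puts the reaction energies too high: on the same geometries ωB97M-V/def2-TZVP gives -50.0 kcal/mol for the methyl member and -51.6 kcal/mol for the methoxycarbonyl member.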